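`FC(F)(F)/[C:4](=[CH:9]/[CH:1]=[CH2:8])[CH:5]=[CH2:2]>>FC(F)(F)[C:4]1=[CH:5][CH2:2][CH2:8][CH:1]=[CH:9]1`

`N#C/[C:4](=[CH:9]/[CH:1]=[CH2:8])[CH:5]=[CH2:2]>>N#C[C:4]1=[CH:5][CH2:2][CH2:8][CH:1]=[CH:9]1`

The two reactions drawn here belong to one class: read from left to right, each is a 6 pi electrocyclic ring closure.

The trifluoromethyl member and the cyano member share one reacting skeleton: each reactant is a hexatriene, a chain of six carbons running C8, C1, C9, C4, C5, C2, with double bonds at C8-C1, C9-C4 and C5-C2. The two chain ends, C8 and C2, join, and the new bond C8-C2 forms. No bond breaks in either reaction. C8-C1, C9-C4 and C5-C2 each drop to a single bond, while C1-C9 and C4-C5 each rise to a double bond. The one group that is changed stands on C4: the trifluoromethyl member carries a trifluoromethyl group there, the cyano member a cyano group. C4 is an inner atom of the chain and neither end of the new bond; C5 lies between C4 and C2, and C9 and C1 lie between C4 and C8. The bond from C4 to the group is drawn alike on both sides of each arrow, and the group itself stays intact. Each product is a cyclohexadiene, a six-membered carbon ring with two double bonds. In it C2 and C8 are the methylene carbons, and the group stays on C4, a carbon of the C4-C5 double bond.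

Both media are asked on one set of geometries, optimised in the gas phase; no lower barrier is named where the two lie within 1.0 kcal/mol; the zero of both barriers is the reactant at its lowest located minimum; electronic energy and the level B3LYP-D3(BJ)/def2-SVP hold for every barrier here. The barriers in the gas phase are 26.8 kcal/mol for the trifluoromethyl member and 28.0 kcal/mol for the cyano member; the gap is 1.2 kcal/mol, and the lower barrier is the trifluoromethyl member's. The trifluoromethyl member comes to a barrier of 26.9 kcal/mol in a conductor-like polarizable continuum model of acetonitrile, the cyano member to one of 27.6 kcal/mol: the two lie 0.7 kcal/mol apart, too close to call. The change from the gas phase to the conductor-like model of acetonitrile moves the trifluoromethyl member's barrier by +0.1 kcal/mol and the cyano member's by -0.4 kcal/mol; the gap between the two, counted as the cyano member's barrier less the trifluoromethyl member's, changes from +1.2 kcal/mol to +0.7 kcal/mol, by 0.5 kcal/mol. Taking the counted pairs of the class together, 108 pairs of 88 reactions, the median size of a barrier's move is 0.2 kcal/mol, that of a gap's move 0.2 kcal/mol; 0.5 kcal/mol or less holds for eight of ten gaps; where the gap is called in the gas phase, in 74 pairs, the order holds in the conductor-like model of acetonitrile in 67, turns in none and is too close to call in 7; this pair is among those counted. As for a further pair of this class, the gap in the conductor-like model of acetonitrile is estimated as the gap in the gas phase, plus or minus 0.5 kcal/mol in eight cases of ten; against a gap's 0.2 kcal/mol, a barrier's own median move is 0.2 kcal/mol: no more; none of these numbers says how accurate the continuum model is. This pair's gap moves by 0.5 kcal/mol, within the 0.5 kcal/mol that eight of ten keep; the trifluoromethyl member has the lower barrier in the gas phase; in the conductor-like model of acetonitrile the two are too close to call.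

How often such an estimate holds was counted on some computed cases of the class; for further cases it may hold less often.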